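`O=c1o[cH:2][cH:8][cH:9][c:5]1F.c1csc([C:3]#[CH:1])c1>>O=C1O[C@H:2]2[CH:8]=[CH:9][C@:5]1(F)[C:3](c1cccs1)=[CH:1]2`

`O=c1o[cH:2][cH:8][cH:9][c:5]1Cl.c1csc([C:3]#[CH:1])c1>>O=C1O[C@@H:2]2[CH:8]=[CH:9][C@@:5]1(Cl)[C:3](c1cccs1)=[CH:1]2`

Read from left to right, both reactions drawn here are of one class: each is a Diels-Alder reaction of a 2-pyrone with an alkyne.

One swap separates the two drawings: the fluoro member has fluorine on C5 of the pyrone, and the chloro member has chlorine on that same atom. Everything else is shared. The pyrone is a six-membered ring: a carbonyl carbon, a ring oxygen, then C2, C8, C9 and C5 in turn, with C5 bonded back to the carbonyl carbon. The halogen sits directly on a reacting atom, one that gains a bond, and that atom is next to the carbonyl carbon. C2 carries a hydrogen and is bonded to the ring oxygen. The partner is the same in both: ethynylthiophene, a terminal alkyne whose C1 carries a hydrogen and whose C3 carries the thiophene ring, attached through the ring carbon next to sulfur. Two bonds form: C5-C3 and C2-C1. Nothing breaks as drawn. In the pyrone ring, C9-C8 rises to a double bond, while C5-C9 and C8-C2 drop to single bonds. C3-C1 goes from a triple to a double bond. Each product is a bridged bicyclic lactone. C2 and C5 are the bridgeheads, joined by three bridges of two atoms: the ring oxygen with the carbonyl carbon, C8 with C9, and C1 with C3. The halogen stays on C5, beside the thiophene-bearing C3, and C2 keeps its hydrogen.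

The geometries come from the gas phase for both media; a barrier means, for both members, the height above the separated molecules; the numbers compared are electronic energies at B3LYP-D3(BJ)/def2-SVP; a gap is called only where it is larger than 1.0 kcal/mol.

The fluoro member's barrier stands at 13.7 kcal/mol and the chloro member's at 12.2 kcal/mol in the gas phase; the chloro member's is the lower by 1.5 kcal/mol.

The fluoro member comes to a barrier of 14.7 kcal/mol in a conductor-like polarizable continuum model of acetonitrile, the chloro member to one of 13.1 kcal/mol: the chloro member has the lower one, by 1.6 kcal/mol.

Set against the gas phase, the conductor-like model of acetonitrile moves the fluoro member's barrier by +1.0 kcal/mol and the chloro member's by +0.9 kcal/mol: the gap (the chloro member's barrier less the fluoro member's) goes from -1.5 kcal/mol to -1.6 kcal/mol and so moves by 0.1 kcal/mol.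

Taking the counted pairs of the class together, 533 pairs of 315 reactions, the same change of medium moves a barrier by 1.2 kcal/mol in the median and a pair's gap by 0.5 kcal/mol, sizes without sign; eight of ten gaps move by 0.9 kcal/mol or less; the order that is called in the gas phase, in 344 pairs, stands in the conductor-like model of acetonitrile in 308, is turned round in none and is too close to call in 36; this pair is one of those counted.

With a further pair of the class in view, what the gap is in the gas phase serves as the estimate in the conductor-like model of acetonitrile, and 0.9 kcal/mol is what eight of ten keep within; the barriers themselves move at least twice as far: 1.2 kcal/mol in the median against 0.5 kcal/mol; these numbers are on the change of medium alone, not on how true the continuum model is.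

This pair's own move of the gap, 0.1 kcal/mol, lies within the 0.9 kcal/mol of eight in ten; the pair's order holds: the chloro member has the lower barrier in the gas phase and in the conductor-like model of acetonitrile.

How often such an estimate holds was counted on some computed cases of the class; for further cases it may hold less often.

With the geometries unchanged, a better level, ωB97M-V/def2-TZVP, gives gas-phase barriers of 21.3 kcal/mol for the fluoro member and 20.8 kcal/mol for the chloro member. By those values the two barriers are too close to rank. In acetonitrile, by the same solvent shifts as above, they become 22.3 kcal/mol for the fluoro member and 21.7 kcal/mol for the chloro member, so there the two barriers are too close to rank.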